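Read from the drawing, the step `CC(=O)[C:8]#[N+:4][O-:2].CCC[CH:9]=[CH2:7]>>CCC[C@H:9]1[O:2][N:4]=[C:8](C(C)=O)[CH2:7]1` has an acetyl group on C8 and a propyl chain on C9, and C7 bears two hydrogens and no other group. The step drawn here, read from left to right, is a 1,3-dipolar cycloaddition of a nitrile oxide to an alkene. In `CC(=O)[C:8]#[N+:4][O-:2]`, C8 is triply bonded to N4, which bears a formal positive charge, and N4 is singly bonded to O2, which bears a formal negative charge. In `CCC[CH:9]=[CH2:7]`, C7 and C9 are joined by the double bond at the end of the chain, C7 being a methylene end and C9 bearing one hydrogen. Two bonds form: C8-C7, between the carbon of the nitrile oxide and the methylene end, and O2-C9, between the oxygen and the inner alkene carbon. C7-C9 drops to a single bond, and C8-N4, a triple bond on the left of the arrow, stands as a double bond on the right. The formal charges on N4 and O2 are gone in `CCC[C@H:9]1[O:2][N:4]=[C:8](C(C)=O)[CH2:7]1`, a five-membered ring of O2, N4, C8, C7 and C9. C9 is drawn there as a stereocentre of one defined configuration. A barrier is counted from the separated molecules; the barriers told here are electronic energies, all at B3LYP-D3(BJ)/def2-SVP; nothing was optimised in a solvent model: the gas-phase geometries are kept, and the energy in such a model is computed on them as they are. For this step the calculation gives a barrier of 4.5 kcal/mol in the gas phase and of 5.5 kcal/mol in a conductor-like polarizable continuum model of acetonitrile; the shift with the change of medium is +1.0 kcal/mol. In the class as counted, 1,540 steps, eight of ten shifts lie from +0.8 kcal/mol to +3.0 kcal/mol, around a median of +1.6 kcal/mol; this step is one of the counted; it lies within that span. With a further step of the class in view, the barrier in the gas phase plus 1.6 kcal/mol serves as the estimate of the one in the conductor-like model of acetonitrile; the margin on that is 1.4 kcal/mol (so far does the span reach from its median); the margin speaks of the shift alone and leaves open whether the continuum model is right; with 1.4 kcal/mol of margin on 1.6 kcal/mol, eight cases of ten share the sign of the shift, while its size runs from +0.8 kcal/mol to +3.0 kcal/mol. Carried out on this step, the rule gives 4.5 kcal/mol plus 1.6 kcal/mol, that is 6.1 kcal/mol; the calculation in the conductor-like model of acetonitrile gives 5.5 kcal/mol; the two lie 0.6 kcal/mol apart, inside the margin; without the 1.6 kcal/mol of the rule the gap is 1.0 kcal/mol.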